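On seeing `CC(=O)c1ccc([C@H:4]([CH:3]=[CH2:9])[O:5][C:8]#[N:6])cc1>>CC(=O)c1ccc(/[CH:4]=[CH:3]\[CH2:9][N:6]=[C:8]=[O:5])cc1`, the forecaster pictured a ring of six atoms: C4, C3, C9, N6, C8 and O5.

The step drawn here, read from left to right, is a [3,3]-sigmatropic rearrangement of an allylic cyanate or thiocyanate to an isocyanate or isothiocyanate.

Push the arrows on the drawing and the bookkeeping is plain. C4 carries the aryl ring with its para acetyl group, the vinyl group and the oxygen O5. O5 in turn carries the cyano group, made up of C8 and N6. O5-C4 breaks and N6-C9 forms. C3-C9 drops to a single bond and C4-C3 rises to a double bond. That double bond is joined to the aryl ring in the product. In the cyano part, N6-C8 drops to a double bond and C8-O5 rises to a double bond. The isocyanate group then sits on C9, the methylene end of the chain.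

The forecaster reasoned that the isocyanate group would be much more stable than the cyanate group. The new double bond should also gain from conjugation with the aromatic ring. A strongly exothermic step should pull the transition state toward the reactant, but the forecaster argued that the compact ring would keep it central. The forecaster expected the breaking O5-C4 to be clearly stretched, with the forming N6-C9 somewhat longer still. For the height of the climb, the aryl group on C4 should stabilise cationic character on the allylic fragment. The para acetyl group should take a little of that help back. The forecaster reasoned that the heteroatoms would also ease the shift, so the barrier should come out below that of a hydrocarbon shift.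

Now to the structures the calculation optimised, beginning with the bond that has to go. The path opens with O5-C4 measuring 1.49 Å at the reactant end of the path and reaches O5-C4 measuring 2.04 Å at the transition state. The forecast of 2.05 Å for O5-C4 came out 0.01 Å too long, which counts as a hit.

Next comes the bond being made, the one that will hold the isocyanate nitrogen on its new carbon. The path closes with N6-C9 measuring 1.43 Å at the product end of the path, and the saddle point has N6-C9 measuring 2.57 Å at the transition state. The forecast of 2.25 Å for N6-C9 came out 0.32 Å too short.

To follow the bonds by count as well as by ruler, the charges are IAO charges and the bond orders are of Wiberg's kind, in the IAO basis, at B3LYP-D3(BJ)/def2-SVP. The optimised saddle point has an O5-C4 bond order of 0.34 at the transition state and an N6-C9 bond order of 0.13. The cyanate part of the ring has a C8-O5 bond order of 1.48 and an N6-C8 bond order of 2.43. The allyl part has a C4-C3 bond order of 1.29 and a C3-C9 bond order of 1.66. Put as progress, O5-C4 has made 59% of its change in bond order, and N6-C9 has made 13% of its change in bond order. On average the two forming and breaking bonds stand at 36% of their change in bond order.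

On the look of the transition state, the blind forecast that the transition state would be central does not hold: the transition state is early. On how the changes are spaced, along the path the bonds change in one stage, and along the path O5-C4 changes before N6-C9.

That leaves the energy, the number a chemist planning this step cares about. The level is ωB97M-V/def2-TZVP//B3LYP-D3(BJ)/def2-SVP in the gas phase, the energies are given in electronic energy and a barrier is counted from the reactant at its lowest located minimum, unless something else is named. Over the whole step the calculation gives a -27.6 kcal/mol reaction energy at ωB97M-V/def2-TZVP//B3LYP-D3(BJ)/def2-SVP in the gas phase, in electronic energy, between the reactant and the product, each at its lowest located minimum. For the climb to the transition state, the computed figure is a barrier of 18.1 kcal/mol at ωB97M-V/def2-TZVP//B3LYP-D3(BJ)/def2-SVP in the gas phase, in electronic energy, above the reactant at its lowest located minimum. The blind forecast of 22.0 kcal/mol for the barrier in electronic energy above the reactant at its lowest located minimum at ωB97M-V/def2-TZVP//B3LYP-D3(BJ)/def2-SVP in the gas phase came out 3.9 kcal/mol too high.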